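Two reactions are compared here that differ in one group and in nothing else. In `C[C:1]#[N+:9][N-:7][C:2](=[O:5])SC` the carbonyl carbon C2 carries a methylthio group, and in `C[C:1]#[N+:9][N-:7][C:2](=[O:5])OC` the same carbon carries a methoxy group. The rest of the chain is common to both molecules: C2 is bonded to the carbonyl oxygen O5 and to N7, N7 is joined to N9, and N9 is joined to C1, the terminal carbon with its methyl group. The chain closes on itself when O5 reaches C1, and C1-O5 is the one bond that forms. The products `CS[c:2]1[n:7][n:9][c:1](C)[o:5]1` and `CO[c:2]1[n:7][n:9][c:1](C)[o:5]1` each contain a five-membered ring. Within that ring, N7-C2 rises to a double bond, C2-O5 drops to a single bond, and C1-N9 drops to a double bond.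

The varied group therefore stands on an atom that keeps its three neighbours, while two of the bonds at that atom change order. C2 is also the direct neighbour of O5, one end of the new bond. C1, the other end, is reached from C2 through N7 and N9. This placement leaves three questions open. What does the exchange on C2 do to the barrier? How far has the new bond come at each transition state, and what charges do its two atoms carry there? Where does each reaction end?

What follows is electronic energy at ωB97M-V/def2-TZVP on geometries from B3LYP-D3(BJ)/def2-SVP in the gas phase wherever nothing else is named, with each barrier counted from the minimum at the reactant end of the path. In the calculation, going from the methoxy member to the methylthio member lowers the barrier in electronic energy above the minimum at the reactant end of the path at ωB97M-V/def2-TZVP//B3LYP-D3(BJ)/def2-SVP in the gas phase by 1.9 kcal/mol, from 7.1 kcal/mol to 5.2 kcal/mol.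

The two transition states come next. The bond to ask about is C1-O5, whose oxygen end sits directly on the carbon that carries the varied group. By bond order is meant the Wiberg bond order in the IAO basis, by charge the IAO charge, at B3LYP-D3(BJ)/def2-SVP. On the position of the saddle points along their paths, the transition state is early in both members. How much of its change has C1-O5 made at that point, and what do C1 and O5 carry? The two members are about the same in the share of its change in bond order that C1-O5 has made, the charge on C1 and the charge on O5, all at the transition state.

The far end of each path remains to be examined. As computed, the reaction energy in electronic energy between the minima at the two ends of the path at ωB97M-V/def2-TZVP//B3LYP-D3(BJ)/def2-SVP in the gas phase for the methylthio member, -36.3 kcal/mol, is lower than that for the methoxy member, -32.6 kcal/mol.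

How far does the effect on the barrier hang on the level of theory? The geometry's own level gives the second view of the pair. There, the methylthio member has a 7.7 kcal/mol barrier in electronic energy above the minimum at the reactant end of the path at B3LYP-D3(BJ)/def2-SVP in the gas phase for the methylthio member. The methoxy member, in turn, has a 9.7 kcal/mol barrier in electronic energy above the minimum at the reactant end of the path at B3LYP-D3(BJ)/def2-SVP in the gas phase for the methoxy member.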